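`N#CC[N+:7]([B-:3](F)(F)[CH2:6][CH:2]=[CH2:8])=[CH2:9]>>N#CC[N:7]([B:3](F)F)[CH2:9][CH2:8][CH:2]=[CH2:6]`

`COC(=O)C[N+:7]([B-:3](F)(F)[CH2:6][CH:2]=[CH2:8])=[CH2:9]>>COC(=O)C[N:7]([B:3](F)F)[CH2:9][CH2:8][CH:2]=[CH2:6]`

The two reactions shown share their class: either one, taken from left to right as drawn, is a transfer of the allyl group from boron to the imine carbon within the adduct of an allylborane with an imine, over a ring of six, giving an aminoborane.

Both reactions have the same labelled atoms at their reacting centre. On the left-hand side stands an adduct in which N7 is bonded to B3, with a formal positive charge on N7 and a formal negative charge on B3. N7 also carries a double bond to the methylene carbon C9, and B3 carries an allyl group, attached through C6, with C2 joined to C6 by a single bond and to the terminal carbon C8 by a double bond. On the right-hand side stands an open-chain aminoborane without formal charges, in which the chain of C9, C8, C2 and C6 ends in a terminal double bond. The right-hand side has the new bond C8-C9, and C6-B3 is lost. C2-C6 rises to a double bond, while C8-C2 and N7-C9 each drop to a single bond. The one group changed stands on N7: cyanomethyl in the cyanomethyl member, (methoxycarbonyl)methyl in the (methoxycarbonyl)methyl member. On each side its methylene carbon is bonded directly to N7, an atom whose bonds change, and the cyano or ester function lies one atom beyond that carbon.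

The reaction energies compared come from the single level B3LYP-D3(BJ)/def2-SVP, for the gas phase; both reaction energies are defined alike: the difference between the reactant and the product, each at its lowest located minimum, with the left-hand side subtracted; structures are not part of the comparison: reactants and products are those of B3LYP-D3(BJ)/def2-SVP, and so are the harmonic frequencies; which member has the lower, that is the more negative, reaction energy is said only for differences above 1.0 kcal/mol; each free energy is that of ideal gases at 1 atm and 298.15 K. Taken in electronic energy, the reaction energy is -27.3 kcal/mol in the cyanomethyl member's case and -25.7 kcal/mol in the (methoxycarbonyl)methyl member's: the cyanomethyl member is lower in reaction energy by 1.6 kcal/mol. In free energy, -25.1 kcal/mol is computed as the reaction energy of the cyanomethyl member, -25.3 kcal/mol as that of the (methoxycarbonyl)methyl member, 0.2 kcal/mol from each other: no lower member is named. Subtracting the cyanomethyl member's reaction energy from the (methoxycarbonyl)methyl member's gives the energy of a formal exchange: the (methoxycarbonyl)methyl member's reaction forwards, the cyanomethyl member's backwards. On going from electronic energy to free energy the reaction energy of the cyanomethyl member shifts by +2.2 kcal/mol, the one of the (methoxycarbonyl)methyl member by +0.4 kcal/mol; the difference between the two changes by 1.8 kcal/mol, from +1.6 kcal/mol to -0.2 kcal/mol. For 182 counted pairs from 134 reactions of the class, by size, reaction energies shift by 1.7 kcal/mol in the median and differences change by 0.5 kcal/mol; eight in ten differences change by no more than 0.9 kcal/mol; for the 102 pairs that can be ranked in electronic energy, the ranking in free energy is the same in 87, reversed in none and too close to call in 15; this pair is one of the pairs counted for the class. If a further pair from the class is to be judged, estimate the difference in free energy by the one in electronic energy; eight times out of ten the two lie within 0.9 kcal/mol; in 87 of the 102 ranked pairs the lower member stays the same; one reaction energy alone shifts by 1.7 kcal/mol in the median, at least double the 0.5 kcal/mol of a difference; the counts compare one setting with the other and give no verdict on the harmonic treatment. This pair's own difference changes by 1.8 kcal/mol between the two settings, outside the rule's 0.9 kcal/mol; and a ranking is possible in electronic energy (the cyanomethyl member lower) but not in free energy.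

How often such an estimate holds was counted on some computed cases of the class; for further cases it may hold less often.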